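`[CH2:5]=[N+:3]=[N-:9].CC/[CH:8]=[CH:1]/[N+](=O)[O-]`

Nothing about this reaction is taken on trust here; each claim waits for its number. The ring in which everything happens has five atoms: C5, N3 and N9 from `[CH2:5]=[N+:3]=[N-:9]`, and C8 and C1 from `CC/[CH:8]=[CH:1]/[N+](=O)[O-]`. In the first molecule C5 is a methylene end, N3 is the middle nitrogen with the formal positive charge, and N9 is the terminal nitrogen with the formal negative charge. In the second molecule C8 carries the ethyl group and C1 carries the nitro group. The product is `CC[C@H:8]1[CH2:5][N:3]=[N:9][C@@H:1]1[N+](=O)[O-]`, a five-membered ring as drawn.

What has to happen can be read from these drawings. C5-C8 forms. N9-C1 forms. C5-N3 drops to a single bond, and C8-C1 drops to a single bond as well. That is a list of changes, and a list says nothing about timing or cost.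

So what has to be known? Where do the four atoms of the two new bonds stand when the changes set in, and what is the energy there? Where do they stand near the product end? Do the two new bonds close side by side, or one after the other? How high is the barrier, and does a second level of theory give another figure?

Two conventions are needed to read any of the answers. On bonds, by bond order is meant the Wiberg bond order in the IAO basis. On energies, what follows is electronic energy at B3LYP-D3(BJ)/def2-SVP in the gas phase wherever nothing else is named, with each barrier counted from the complex of the two partners.

Start at the reactant end and look at the two gaps, the one between the methylene carbon and the ethyl-bearing carbon, and the one between the terminal nitrogen and the nitro-bearing carbon. In the calculation, 1% into the stretch of the path in which the bonds change, the electronic energy at B3LYP-D3(BJ)/def2-SVP in the gas phase stands at 4.8 kcal/mol above the complex of the two partners; C5-C8 is 2.64 Å long (bond order 0.08), N9-C1 is 2.77 Å long (0.04).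

That is one place on the path, and it is silent on the rest. The thing to watch next is again the same pair of contacts, now taken close to the product side, with each length and each bond order read against the other. There, 76% into that stretch the energy stands at -8.3 kcal/mol; C5-C8 is 1.59 Å long (bond order 0.93), N9-C1 is 2.04 Å long (0.61).

Two places on a path are still only two places. Which bond is the one that trails, taken over the whole course? The computed bond orders settle the sequence: along the path N9-C1 lags behind C5-C8.

The cost remains. What does the top of the profile amount to at the level of the geometries? The optimised saddle point yields a barrier in electronic energy above the complex of the two partners at B3LYP-D3(BJ)/def2-SVP in the gas phase that comes to 12.0 kcal/mol. A sceptic asks for a second opinion on the same geometries, and the single-point energies return a barrier in electronic energy above the complex of the two partners at ωB97M-V/def2-TZVP//B3LYP-D3(BJ)/def2-SVP in the gas phase that comes to 13.9 kcal/mol.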